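What sits on the reacting atoms of `Fc1ccccc1/[CH:2]=[S+:5]/[O-:3].FC(F)(F)[C:1]#[CH:4]>>Fc1ccccc1[C@H:2]1[S:5][O:3][CH:4]=[C:1]1C(F)(F)F`? C2 carries one hydrogen and the ortho-fluorophenyl ring, and it is double-bonded to S5. S5 bears the formal positive charge and O3, bonded to it, the formal negative one. In the alkyne, C1 carries the trifluoromethyl group and C4 one hydrogen.

What must change? C2-C1 and O3-C4 are new bonds, C2-S5 drops to a single bond, C1-C4 drops to a double bond, and the product holds a ring of five atoms.

As drawn, from left to right, this step is a 1,3-dipolar cycloaddition of a sulfine (a thiocarbonyl oxide) to an alkyne.

What could be reasoned from the structures alone? The forecaster judged sulfines to be only moderate dipoles. It judged the activated alkyne to be a poor pi donor. It expected a barrier in the range for a dipole of middling reactivity meeting an activated alkyne. For the reaction energy, the forecaster reasoned that trading two pi bonds for two sigma bonds should be strongly favourable. It reasoned that the weak sulfur-oxygen bond in the ring and the lost aryl conjugation should stand against this. It concluded that the step should be clearly downhill.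

Which energy, and counted from where? The level is ωB97M-V/def2-TZVP//B3LYP-D3(BJ)/def2-SVP in the gas phase and the energies are given in electronic energy, unless something else is named; a barrier is counted from the separated molecules.

How high is the saddle point, then? The calculation gives a barrier of 15.2 kcal/mol in electronic energy above the separated molecules at ωB97M-V/def2-TZVP//B3LYP-D3(BJ)/def2-SVP in the gas phase. The blind forecast of 19.0 kcal/mol for the barrier in electronic energy above the separated molecules at ωB97M-V/def2-TZVP//B3LYP-D3(BJ)/def2-SVP in the gas phase lies 3.8 kcal/mol over the calculated value.

Is that the only barrier worth quoting? Zero-point energy comes next, and here the calculation has a barrier of 16.2 kcal/mol in electronic energy with zero-point energy above the separated molecules at ωB97M-V/def2-TZVP//B3LYP-D3(BJ)/def2-SVP in the gas phase. The next quantity is the heat taken up at constant pressure on the way to the saddle point. For this quantity the computed value is a barrier of 15.8 kcal/mol in enthalpy above the separated molecules at ωB97M-V/def2-TZVP//B3LYP-D3(BJ)/def2-SVP in the gas phase. What about free energy? The harmonic treatment yields a barrier of 28.5 kcal/mol in free energy (harmonic, 1 atm) above the separated molecules at ωB97M-V/def2-TZVP//B3LYP-D3(BJ)/def2-SVP in the gas phase. How much hangs on the low modes? Their treatment after Grimme brings a barrier of 29.6 kcal/mol in free energy (low modes after Grimme, 1 atm) above the separated molecules at ωB97M-V/def2-TZVP//B3LYP-D3(BJ)/def2-SVP in the gas phase. And the standard state? The two treatments then stand at a barrier of 26.6 kcal/mol in free energy (harmonic, 1 M) above the separated molecules at ωB97M-V/def2-TZVP//B3LYP-D3(BJ)/def2-SVP in the gas phase and a barrier of 27.7 kcal/mol in free energy (low modes after Grimme, 1 M) above the separated molecules at ωB97M-V/def2-TZVP//B3LYP-D3(BJ)/def2-SVP in the gas phase.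

Does the answer depend on the method? On the same structures, with the saddle point and the minima on both sides kept as optimised at B3LYP-D3(BJ)/def2-SVP, the barrier in electronic energy above the separated molecules in the gas phase comes to 4.9 kcal/mol at B3LYP-D3(BJ)/def2-SVP, 13.9 kcal/mol at B3LYP-D3(BJ)/def2-TZVP, 16.1 kcal/mol at M06-2X/def2-TZVP, 12.0 kcal/mol at ωB97X-D/6-311+G(d,p) and 15.2 kcal/mol at ωB97M-V/def2-TZVP. How far does each method move from the one that made the geometries? Set against B3LYP-D3(BJ)/def2-SVP, B3LYP-D3(BJ)/def2-TZVP//B3LYP-D3(BJ)/def2-SVP raises the barrier, counted from the separated molecules, by 9.1 kcal/mol, both in electronic energy in the gas phase. Likewise, set against B3LYP-D3(BJ)/def2-SVP, M06-2X/def2-TZVP//B3LYP-D3(BJ)/def2-SVP raises the barrier, counted from the separated molecules, by 11.3 kcal/mol, both in electronic energy in the gas phase. And set against B3LYP-D3(BJ)/def2-SVP, ωB97X-D/6-311+G(d,p)//B3LYP-D3(BJ)/def2-SVP raises the barrier, counted from the separated molecules, by 7.2 kcal/mol, both in electronic energy in the gas phase.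

What does a continuum medium change? Going from the gas phase to a conductor-like polarizable continuum model of acetonitrile at B3LYP-D3(BJ)/def2-SVP, in electronic energy, raises the barrier, counted from the separated molecules, by 3.4 kcal/mol, and going from the gas phase to the SMD (solvation model based on density) continuum model of acetonitrile at B3LYP-D3(BJ)/def2-SVP, in electronic energy, raises the barrier, counted from the separated molecules, by 2.6 kcal/mol. For the other medium, going from the gas phase to a conductor-like polarizable continuum model of toluene at B3LYP-D3(BJ)/def2-SVP, in electronic energy, raises the barrier, counted from the separated molecules, by 1.8 kcal/mol, and going from the gas phase to the SMD (solvation model based on density) continuum model of toluene at B3LYP-D3(BJ)/def2-SVP, in electronic energy, raises the barrier, counted from the separated molecules, by 1.5 kcal/mol.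

Where does the step lead? The calculation reports a reaction energy in electronic energy between the separate, relaxed molecules of the two sides at ωB97M-V/def2-TZVP//B3LYP-D3(BJ)/def2-SVP in the gas phase that comes to -58.5 kcal/mol. The blind forecast of -36.0 kcal/mol for the reaction energy in electronic energy between the separate, relaxed molecules of the two sides at ωB97M-V/def2-TZVP//B3LYP-D3(BJ)/def2-SVP in the gas phase lies 22.5 kcal/mol over the calculated value. The path has a reaction energy in electronic energy between the minima at the two ends of the path at ωB97M-V/def2-TZVP//B3LYP-D3(BJ)/def2-SVP in the gas phase that comes to -53.4 kcal/mol. The geometry's own method has a reaction energy in electronic energy between the minima at the two ends of the path at B3LYP-D3(BJ)/def2-SVP in the gas phase that comes to -61.1 kcal/mol.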